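Read the structures first: `Clc1ccc(OCC(N(C[CH:2]=[CH2:6])c2[c:8]c(N(C)C)ccc2C)=O)cc1>>C(COc1ccc(cc1)Cl)(N1C[C@H:2]([c:8]2c1c(ccc2N(C)C)C)[CH2:6])=O`. C8 is the ring carbon with the open valence, and it sits between the carbon bearing the dimethylamino group and the carbon bearing the amide nitrogen. That nitrogen also carries the allyl group and the chlorophenoxyacetyl group, and the next ring carbon along bears a methyl group. C2 is the inner alkene carbon of the allyl group, and C6 is its terminal methylene. C2-C8 forms and C6-C2 becomes single, which leaves the radical on C6. The change drawn is a closure of a five-membered ring by an aryl radical onto an allyl group.

The forecaster reasoned that aryl radicals add to alkenes very fast. It thought that a closure through a nitrogen tether should be very fast too. It judged that the methyl group would twist the amide and bring the alkene within reach of the radical lobe. The dimethylamino group was expected to change little. The forecaster argued that freezing the allyl rotors should add some free energy cost. The forecaster reasoned that a strong sigma bond gained for a pi bond should make the step strongly exothermic. It expected an early transition state with a long forming bond.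

Now the geometry. For the new bond, the saddle point shows C2-C8 of length 2.29 Å at the saddle, and the product shows C2-C8 measuring 1.53 Å at the path's end. The blind guess of 2.32 Å for C2-C8 in the transition state proved 0.03 Å too long. For the alkene bond, the computation yields C6-C2 at 1.32 Å at the path's start and C6-C2 at 1.35 Å at the saddle. The product has C6-C2 of length 1.48 Å at the product end.

How high is the climb? Barriers count from the starting minimum, as gas-phase free energy (298 K, 1 atm, Grimme's treatment of low modes). OrbMol v2 (a neural network potential) produced both geometries and energies. This closure needs a 5.0 kcal/mol barrier. The blind forecast of 6.5 kcal/mol for the barrier turned out 1.5 kcal/mol too high. For the step as a whole, the calculation then gives a reaction energy that comes to -29.7 kcal/mol from the first minimum to the last. The barrier belongs to a single initial conformer. The potential was built to copy ωB97M-V in def2-TZVPD.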